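What can be read off before any energy is known? The step as drawn is `COC(=O)[C:8]1=[C:2](c2cccc(Cl)c2)[CH2:7][S:4](=O)(=O)[CH2:1]1>>COC(=O)[C:8]([C:2](c1cccc(Cl)c1)=[CH2:7])=[CH2:1].O=[S:4]=O`. The ester group sits on C8 and the chlorophenyl group sits on C2, and these two carbons share the ring double bond. The chlorine stands meta to the point where the aryl ring is attached. Next to C8 stands the methylene carbon C1, and next to C2 stands the methylene carbon C7. Both methylene carbons are bonded to S4, which carries two oxygen atoms. The reactant is a five-membered ring. That ring holds one sulfur atom and four carbon atoms. The two sides of the ring differ: one methylene end has the ester-bearing carbon as its neighbour, the other the aryl-bearing carbon.

The step drawn here, read from left to right, is a cheletropic loss of sulfur dioxide from a 3-sulfolene to a diene.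

What must change is plain from the two sides of the arrow. C7-S4 breaks. C1-S4 breaks. C7-C2 rises to a double bond, C8-C1 rises to a double bond, and C2-C8 drops to a single bond. The sulfur leaves with both of its oxygen atoms as `O=S=O`, and the carbon skeleton remains as the diene `C=C(C(=C)c1cccc(Cl)c1)C(=O)OC`.

What might one guess from these structures alone? The forecaster reasoned that both carbon-sulfur bonds would lengthen in one and the same transition state, in a single concerted stage. It judged that this transition state should be early, with those bonds only moderately stretched and the ring close to its starting geometry. The forecaster thought that the chlorophenyl and ester groups would stabilize the developing diene and lower the barrier somewhat. It expected that an early transition state would let that help be felt only in part. The forecaster argued that the two carbon-sulfur bonds should be inequivalent. It reasoned that the ester group would stabilize negative character at C8. Breaking C1-S4 would build the double bond conjugated to the ester, so C1-S4 should lengthen first. The forecaster concluded with a single figure for the barrier.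

A sceptic asks what each of these claims needs. A claim about sequence needs bond lengths and bond orders at named points of the path, and a claim about height needs an energy. Before any number can mean something, its terms must be fixed. Barriers are counted from the minimum at the reactant end of the path; unless something else is named they are given in electronic energy, in the gas phase, at B3LYP-D3(BJ)/def2-SVP. Bond orders are Wiberg bond orders in the IAO basis and charges are IAO charges.

The quantities to watch are the lengths and bond orders of C7-S4 and C1-S4. How do they stand close to the start of the stretch in which the bonds change? 2% into the stretch of the path in which the bonds change, the electronic energy at B3LYP-D3(BJ)/def2-SVP in the gas phase stands at 5.2 kcal/mol above the minimum at the reactant end of the path; C7-S4 is 1.87 Å long (bond order 0.70), C1-S4 is 1.86 Å long (0.72).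

One point alone says nothing about a path, so a second one is needed. What do the same two bonds look like in the middle of the stretch? 49% into that stretch the energy stands at 19.3 kcal/mol; C7-S4 is 2.35 Å long (bond order 0.34), C1-S4 is 2.25 Å long (0.39). At 49% of that stretch the path is not yet at its end: the energy there lies 20.7 kcal/mol above the minimum at the product end of the path. The step has a reaction energy of -1.4 kcal/mol in electronic energy between the minima at the two ends of the path at B3LYP-D3(BJ)/def2-SVP in the gas phase.

How high is the top of the path? The climb comes out as a barrier of 19.4 kcal/mol in electronic energy above the minimum at the reactant end of the path at B3LYP-D3(BJ)/def2-SVP in the gas phase. Beside it stands a barrier of 33.4 kcal/mol in electronic energy above the minimum at the reactant end of the path at ωB97M-V/def2-TZVP//B3LYP-D3(BJ)/def2-SVP in the gas phase. The blind forecast of 34.0 kcal/mol for the barrier in electronic energy above the minimum at the reactant end of the path at B3LYP-D3(BJ)/def2-SVP in the gas phase was 14.6 kcal/mol too high.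

That leaves the position of the top. Where on the stretch does it stand? The transition state comes at 52% of the stretch of the path in which the bonds change. The blind forecast that the transition state would be early does not hold: judged by how far the bond changes have come, the transition state is central.

Is there a resting place between the two ends, some intermediate that would split the path? The forecast that the path would run in one stage holds: the path has a single stage.

The last question concerns the two carbon-sulfur bonds. Do they change one after the other? C7-S4 reaches half of its change at 44% of the stretch of the path in which the bonds change, and C1-S4 reaches half of its change at 50% of that stretch. The blind forecast that C1-S4 would change before C7-S4 along the path is one that the numbers lean against: they put C7-S4 ahead, though not by enough on every measure for a firm call. A basis as small as def2-SVP describes oxidised sulfur poorly. For steps of this kind the more reliable ωB97M-V/def2-TZVP puts the reaction energy about 13 kcal/mol higher than B3LYP-D3(BJ)/def2-SVP does, which would make it about +12 kcal/mol for this step. In electronic energy the step is therefore uphill, not downhill.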